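Two paths start from one ring, and the first thing to ask is how much of the fork lies in the bonds at all. The Z-alkene path starts from `C[C@@H:3]1[O:4][C:9](=O)[CH2:1][CH:6]=[C:8]1Br` and the E-alkene path from `C[C@H:3]1[O:4][C:9](=O)[CH2:1][CH:6]=[C:8]1Br`. Each is a six-membered ring of C3, O4, C9, C1, C6 and C8, with a methyl group on C3, a bromine on C8 and a carbonyl oxygen on C9. The two drawings carry opposite configuration at C3 and are mirror images, but the hand is arbitrary: either enantiomer can take either path.

What happens to the bonds? The answer is one and the same for the two paths. C1-C9 breaks and C3-O4 breaks. C1-C6 rises to a double bond, C8-C3 rises to a double bond, C6-C8 drops to a single bond, and O4-C9 gains double-bond character. The atoms C9 and O4 stay joined, and with the carbonyl oxygen they leave as carbon dioxide, `O=[C:9]=[O:4]`. C1 starts as a methylene between C9 and C6 and ends as the terminal carbon of the diene.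

The bonds, then, do not separate the paths, and the difference has to be sought in the new double bond. Each end of it carries two different groups: C8 bears the bromine and C6, while C3 bears the methyl group and a hydrogen. Two arrangements exist, and each path goes by the name of its own. The Z-alkene path ends in `C=C/C(Br)=C/C`, the E-alkene path in `C=C/C(Br)=C\C`.

A drawing settles nothing further, and three things have to be known. Where between ring and fragments does each transition state stand? Of the two breaking bonds, which has come further at each one? And how high is each barrier, measured from a common zero?

A claim about how far a bond has come needs a measure. Here, the bond orders are of Wiberg's kind, in the IAO basis, at B3LYP-D3(BJ)/def2-SVP.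

Take the position of the saddle points to begin with: the transition state is central in both paths. What, then, of the sequence in which the two bonds go on the E-alkene path? At the E-alkene transition state, C1-C9 is less advanced than C3-O4. Does the other path break the same two bonds in the same sequence? At the Z-alkene transition state, C3-O4 is further along than C1-C9.

Heights need a convention: the level is ωB97M-V/def2-TZVP//B3LYP-D3(BJ)/def2-SVP in the gas phase and the energies are given in electronic energy, unless something else is named; a barrier is counted from the reactant at its lowest located minimum. How high does each path go, and what gap stands between them? Going from the E-alkene path to the Z-alkene path lowers the barrier in electronic energy above the reactant at its lowest located minimum at ωB97M-V/def2-TZVP//B3LYP-D3(BJ)/def2-SVP in the gas phase by 7.9 kcal/mol, from 51.5 kcal/mol to 43.6 kcal/mol. With both heights in hand, the Z-alkene path is favoured over the E-alkene path, of the paths computed.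

A careful reader now asks where such a gap sits. Do the two transition states differ in the lengths of the breaking bonds, or in how far those bonds have changed? The two paths are about the same in the C1-C9 distance, the C3-O4 distance, the mean share of their change in bond order that the two breaking bonds have made and the synchronicity, all at the transition state.

The far end of each reaction is the next thing to check. What separates the ring from the two free molecules on each path? The reaction energy in electronic energy between the separate, relaxed molecules of the two sides at ωB97M-V/def2-TZVP//B3LYP-D3(BJ)/def2-SVP in the gas phase on the Z-alkene path, 1.8 kcal/mol, is lower than that on the E-alkene path, 3.6 kcal/mol.

One check remains, on the level. The geometries carry energies of their own, from the method that optimised them. What do those energies say of the same two barriers? The barrier in electronic energy above the reactant at its lowest located minimum at B3LYP-D3(BJ)/def2-SVP in the gas phase on the Z-alkene path, 37.8 kcal/mol, is lower than that on the E-alkene path, 45.1 kcal/mol.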